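What can be read off the drawing before any number is asked for? The reactant `O[C@H]1CO[CH:1]=[N:5][CH2:8]1` is a six-membered ring. C8 is a ring methylene carbon bonded to the nitrogen N5 on one side and, on the other, to the carbon that carries the hydroxyl group. N5 is doubly bonded to C1, and C1 is bonded to the ring oxygen. In the product `O[C@H]1C[O+]=[CH:1][NH:5][CH-:8]1` the hydrogen H8 sits on nitrogen. C8-H8 breaks and N5-H8 forms. C8 is then drawn with a negative charge and the ring oxygen with a positive one, doubly bonded to C1, while C1-N5 drops to a single bond. C8, N5 and H8 are the reacting atoms, and they make a ring of three atoms at the transition state.

What would one expect from this alone? The forecaster reasoned that the product would be a charge-separated species of high energy, with nothing on C8 to steady the negative charge beyond the adjacent nitrogen. It reasoned that the hydrogen would have to bridge two neighbouring atoms at a very acute angle, with poor overlap. A very high barrier was therefore expected. The forecaster held that so costly a product should pull the transition state toward the product side. It expected the bond to carbon to be stretched before the bond to nitrogen had become short. It pictured a single passage that would show no plateau on the way.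

A sceptic needs conventions before numbers. For what follows, energies are given in electronic energy at B3LYP-D3(BJ)/def2-SVP in the gas phase, unless something else is named, and a barrier is counted from the minimum at the reactant end of the path. Also, the bond orders are of Wiberg's kind, in the IAO basis and the charges are IAO charges.

Where does the hydrogen stand on the reactant side of the summit? The calculation gives a point there: 46% into the stretch of the path in which the bonds change, the electronic energy at B3LYP-D3(BJ)/def2-SVP in the gas phase stands at 68.8 kcal/mol above the minimum at the reactant end of the path; N5-H8 is 1.22 Å long (bond order 0.38), C8-H8 is 1.36 Å long (0.50).

How high is the summit itself? The calculation gives a barrier of 71.9 kcal/mol in electronic energy above the minimum at the reactant end of the path at B3LYP-D3(BJ)/def2-SVP in the gas phase. On the same geometries, a second method gives a barrier of 75.6 kcal/mol in electronic energy above the minimum at the reactant end of the path at ωB97M-V/def2-TZVP//B3LYP-D3(BJ)/def2-SVP in the gas phase. On the height: the blind forecast of 72.0 kcal/mol for the barrier in electronic energy above the minimum at the reactant end of the path at B3LYP-D3(BJ)/def2-SVP in the gas phase came out 0.1 kcal/mol too high, which counts as a hit.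

Where along the way does that summit sit? According to the calculation, the transition state lies at 60% of the stretch of the path in which the bonds change. On its position: the blind forecast that the transition state would be late holds: judged by how far the bond changes have come, the transition state is late.

What remains to be looked at is the far side, where H8 should be sought near nitrogen and the energy checked against the summit. Close to the product end, 94% into the stretch of the path in which the bonds change, the electronic energy at B3LYP-D3(BJ)/def2-SVP in the gas phase stands at 61.9 kcal/mol above the minimum at the reactant end of the path; N5-H8 is 1.04 Å long (bond order 0.81), C8-H8 is 1.72 Å long (0.06).

Does one of the two bonds to hydrogen move ahead of the other? The midpoints of change are what has to be known here. By the calculation, C8-H8 reaches half of its change at 48% of the stretch of the path in which the bonds change, and N5-H8 reaches half of its change at 51% of that stretch. On the sequence: the blind forecast that C8-H8 would change before N5-H8 along the path stays open: the calculation does not settle it.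

Is there any pause on the way? On the form of the path: the forecast that the path would run in one stage holds: along the path the bonds change in one stage.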